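Look at the two substrates as drawn: `C[C@H:5]1[CH:2]=[C:9](C=O)[CH2:6][C:1]1=[O:4]` and `CC[C:9]1=[CH:2][C@@H:5](C)[C:1](=[O:4])[CH2:6]1`. Each is a five-membered ring ketone. The ketone carbon C1 sits between C5, which carries a methyl group, and C6, a plain ring methylene. C2 and C9 share the ring double bond. The one difference is the group on C9: formyl in one member, ethyl in the other. C9 stands next to C6, one of the two carbons that lose their bond to C1. In the reaction, `C[C@H:5]1[CH:2]=[C:9](C=O)[CH2:6][C:1]1=[O:4]>>C/[CH:5]=[CH:2]/[C:9](C=O)=[CH2:6].[C-:1]#[O+:4]`, C5-C1 and C6-C1 break and carbon monoxide leaves. C5-C2 and C9-C6 rise to double bonds, C1-O4 rises to a triple bond, and C2-C9 drops to a single bond. The varied group thus ends up on an inner carbon of the new diene.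

From the structures one would expect the barrier to depend mainly on how well the group on C9 eases the electrons flowing out of the two breaking bonds into the diene. The forecaster reasoned that the ethyl group would help the reactant alkene about as much as the diene fragment at the transition state, which would leave its effect close to neutral. The forecaster argued that the formyl group would already be conjugated with the ring double bond in the reactant and could spread over a larger conjugated system at the transition state. The forecaster expected the formyl compound to have the lower barrier and put a figure on the gap.

What follows is electronic energy at ωB97M-V/def2-TZVP on geometries from B3LYP-D3(BJ)/def2-SVP in the gas phase wherever nothing else is named, with each barrier counted from the reactant at its lowest located minimum. On the direction: the blind forecast that the formyl member would have the lower barrier holds: the barrier in electronic energy above the reactant at its lowest located minimum at ωB97M-V/def2-TZVP//B3LYP-D3(BJ)/def2-SVP in the gas phase for the formyl member, 52.9 kcal/mol, is lower than that for the ethyl member, 55.6 kcal/mol. The blind forecast of 2.0 kcal/mol for the gap by which the formyl member would lie below the other, both barriers taken in electronic energy above the reactant at its lowest located minimum at ωB97M-V/def2-TZVP//B3LYP-D3(BJ)/def2-SVP in the gas phase, came out 0.7 kcal/mol too small, which counts as a hit. Going from one member to the other, the barrier in electronic energy above the reactant at its lowest located minimum at ωB97M-V/def2-TZVP//B3LYP-D3(BJ)/def2-SVP in the gas phase of the ethyl member lies 2.7 kcal/mol above that of the formyl member.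

The group stands on C9, and C6 is its neighbour. The next bonds to ask about are C6-C1 and C5-C1. The charges are IAO charges and the bond orders are of Wiberg's kind, in the IAO basis, at B3LYP-D3(BJ)/def2-SVP. At the transition state of the formyl member, C5-C1 is further along than C6-C1, while C5-C1 and C6-C1 are about equally far along at the transition state of the ethyl member. How evenly do the bonds change? The synchronicity at the transition state of the formyl member, 0.79, is smaller than that at the transition state of the ethyl member, 0.98. Now the carbon beside the varied group: the charge on C6 at the transition state of the formyl member, -0.25 e, is more positive than that at the transition state of the ethyl member, -0.29 e. The departing carbon C1 carries 0.22 e on C1 at the transition state of the formyl member, against 0.20 e on C1 at the transition state of the ethyl member. The two members are about the same in the mean share of their change in bond order that the two breaking bonds have made and the charge on C5, all at the transition state. The transition state is central in both members.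

Where does the step end? Both members give a diene and carbon monoxide. The reaction energy in electronic energy between the separate, relaxed molecules of the two sides at ωB97M-V/def2-TZVP//B3LYP-D3(BJ)/def2-SVP in the gas phase for the formyl member, 24.5 kcal/mol, and that for the ethyl member, 24.3 kcal/mol, are about the same. For comparison, the barrier in electronic energy above the reactant at its lowest located minimum at B3LYP-D3(BJ)/def2-SVP in the gas phase for the formyl member, 49.6 kcal/mol, is lower than that for the ethyl member, 52.8 kcal/mol.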